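`[N-:3]=[N+:4]=[O:1].O=[N+]([O-])[C:8]1=[CH:6]CCCC1`

O1-C8 and N3-C6 are the two bonds to make in `[N-:3]=[N+:4]=[O:1].O=[N+]([O-])[C:8]1=[CH:6]CCCC1>>O=[N+]([O-])[C@:8]12CCCC[C@H:6]1[N:3]=[N:4][O:1]2`. As drawn, from left to right, this step is a 1,3-dipolar cycloaddition of nitrous oxide to an alkene. Partner A is `[N-:3]=[N+:4]=[O:1]`, which bears O1, N3 and N4, and partner B is `O=[N+]([O-])[C:8]1=[CH:6]CCCC1`, which bears C6 and C8. O1-N4 drops to a single bond. C8-C6 drops to a single bond as well. The new ring is made of O1, N4, N3, C6 and C8, five atoms, and it shares the C8-C6 edge with the six-membered carbon ring. The nitro group stands on C8, the carbon that has to take O1, and C6 carries a hydrogen.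

That leaves plain questions for anyone planning this reaction. Do both new bonds close in one go, or is there an intermediate on the way? Which of them gets there first? Which partner gives electrons, and what does it cost to bend each one into shape?

One convention for what comes next: the charges are IAO charges and the bond orders are of Wiberg's kind, in the IAO basis, at B3LYP-D3(BJ)/def2-SVP. The saddle point has a single imaginary frequency of 509i cm-1. The path has a single stage, and the saddle point is central. How long are the new bonds at that point? The optimised structure has O1-C8 at 2.07 Å and N3-C6 at 1.92 Å at the transition state. The same two bonds end up with an O1-C8 distance of 1.38 Å at the product end of the path and an N3-C6 distance of 1.47 Å.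

Which one has come further? N3-C6 is further along than O1-C8 at the transition state. Counting progress, O1-C8 stands at 32% of its change in bond order at the transition state, and N3-C6 stands at 51% of its change in bond order. Along the path O1-C8 lags behind N3-C6, and the pair shows a synchronicity of 0.76 at the transition state.

Now the electrons. Partner B has given up 0.13 e of charge at the transition state, and partner A has taken up 0.13 e of charge at the transition state. Turning to the frontier orbitals, the gap from the HOMO of partner A to the LUMO of partner B at B3LYP-D3(BJ)/def2-SVP, 7.1 eV, and the gap from the HOMO of partner B to the LUMO of partner A at B3LYP-D3(BJ)/def2-SVP, 7.1 eV, are about the same.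

Then the energy. Here the level is ωB97X-D/def2-SVP//B3LYP-D3(BJ)/def2-SVP in the gas phase, energies are told in free energy (low modes after Grimme, 1 atm) and a barrier is measured from the complex of the two partners, save where something else is named. How high is the step? The calculation gives a 37.7 kcal/mol barrier at ωB97X-D/def2-SVP//B3LYP-D3(BJ)/def2-SVP in the gas phase, in free energy (low modes after Grimme, 1 atm), above the complex of the two partners.

What does the bending cost? The electronic distortion energy of partner B at B3LYP-D3(BJ)/def2-SVP in the gas phase, 12.0 kcal/mol, is smaller than that of partner A, 37.1 kcal/mol. For the whole balance, the 37.1 kcal/mol of electronic energy to distort partner A, the 12.0 kcal/mol of electronic energy to distort partner B and the electronic interaction energy of -21.7 kcal/mol between them add up to the barrier of 27.4 kcal/mol in electronic energy above the separated molecules at B3LYP-D3(BJ)/def2-SVP in the gas phase.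

Where does the step end? The path closes with a reaction energy of -0.8 kcal/mol at ωB97X-D/def2-SVP//B3LYP-D3(BJ)/def2-SVP in the gas phase, in free energy (low modes after Grimme, 1 atm), between the minima at the two ends of the path.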